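`C[C@@H:2]1[O:7][CH:9]=[C:4]1c1ncco1`

O7-C2 is the one bond that has to break here, and the other three changes are changes of order along the same chain of atoms: O7-C9 rises to a double bond, C4-C2 rises to a double bond, and C9-C4 drops to a single bond. Nothing new has to be joined up. The atoms O7, C9, C4 and C2 stay linked in that sequence, and the link that closed them into a ring goes. No atom leaves and none comes in, so one molecule simply rearranges into another.

The starting material, `C[C@@H]1OC=C1c1ncco1`, holds a small ring of four atoms: three carbons and one oxygen. With labels it reads `C[C@@H:2]1[O:7][CH:9]=[C:4]1c1ncco1`. C2 is the saturated ring carbon. It carries a methyl group and a hydrogen, is bonded to O7 and C4, and is a stereocentre as drawn. C9 carries one hydrogen and is bonded to O7 on one side and C4 on the other. The ring double bond runs between C9 and C4, so O7 is tied to one end of an alkene. C4 carries the oxazole ring, attached through the carbon that lies between that ring's nitrogen and oxygen.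

The product, `C/[CH:2]=[C:4](/[CH:9]=[O:7])c1ncco1`, is an open-chain unsaturated aldehyde. C9, with its hydrogen, and O7 now make up the aldehyde group, and that group hangs on C4. C4 keeps the oxazole ring, whose own bonds are drawn unchanged. C2 keeps its methyl group and its hydrogen, but its stereocentre is gone. In its place stands a stereogenic double bond between C2 and C4. As drawn, the methyl group and the oxazole ring lie on one side of that double bond, and the aldehyde group lies on the other.

54 reactions that we have computed ourselves make up a card of this reaction's class: each, as drawn, a four-electron ring opening of a 2H-oxete, each with a path that joins its two ends; all of them are computed here along the path that forms the new stereogenic double bond in the (E) form, start from a 2H-oxete with two groups, one of them a methyl group, and have 10 to 16 non-hydrogen atoms in all. A barrier counts from the minimum at the reactant end of the path; all energies are electronic, at ωB97M-V/def2-TZVP//B3LYP-D3(BJ)/def2-SVP in the gas phase. Eight of ten barriers of the card lie between 18.9 kcal/mol and 26.8 kcal/mol; the median is 24.9 kcal/mol. How far such an estimate carries, the members show: left out in turn and given the median of the others, they are missed by 2.8 kcal/mol on the mean; for 56% of them the estimate lies within two kcal/mol. Left out in its turn, this reaction is given 24.9 kcal/mol. Calculated, the barrier is 24.7 kcal/mol. That lies inside the span of the card's middle eight tenths. The estimate came out 0.2 kcal/mol too high, a miss smaller than the card's mean error of 2.8 kcal/mol. At the saddle point, for O7-C2 the card's middle eight tenths run from 1.96 Å to 2.07 Å, the card's estimate is 1.98 Å, the calculated length 2.01 Å. The saddle point is central, judged by how far the bond changes have come.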